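`COC(=O)[C:3]1=[CH:1][C@H:8]2[C@H](C)[C@@H](C=O)[C@@H:9]1[O:2][C:5]2=O`

Notes on this one. The ester group sits on C3, and C3 carries the ring double bond to C1. C9 stands next to C3 and carries the ring oxygen O2. C8 stands next to C1 and carries the lactone carbonyl carbon C5. The two saturated ring carbons between C8 and C9 hold the other groups: the methyl group on the one next to C8, the aldehyde group on the one next to C9.

The reaction as drawn: `COC(=O)[C:3]1=[CH:1][C@H:8]2[C@H](C)[C@@H](C=O)[C@@H:9]1[O:2][C:5]2=O>>COC(=O)[C:3]1=[CH:9][C@H](C=O)[C@@H](C)[CH:8]=[CH:1]1.O=[C:5]=[O:2]`.

As drawn, from left to right, this step is a retro-Diels-Alder loss of carbon dioxide from the bicyclic adduct of a 2-pyrone and an alkene.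

C8-C5 and C9-O2 break, and C5 and O2 leave as carbon dioxide. C8-C1 and C3-C9 rise to double bonds, C1-C3 drops to a single bond, and O2-C5 gains double-bond character.

The forecaster reasoned that release of a very stable triatomic molecule would give a strong driving force. It expected relief of the bicyclic cage and formation of a conjugated cyclohexadiene to add to that force. The reaction energy should then be clearly negative. The forecaster expected a lower barrier than for hydrocarbon analogues because the extruded carbon dioxide would be stable and the bond breaking would be partly polarized.

Now the height of the saddle point. Energies are given in electronic energy at ωB97M-V/def2-TZVP//B3LYP-D3(BJ)/def2-SVP in the gas phase, unless something else is named, and a barrier is counted from the reactant at its lowest located minimum. The calculation puts the step at a barrier of 39.9 kcal/mol in electronic energy above the reactant at its lowest located minimum at ωB97M-V/def2-TZVP//B3LYP-D3(BJ)/def2-SVP in the gas phase. The blind forecast of 30.0 kcal/mol for the barrier in electronic energy above the reactant at its lowest located minimum at ωB97M-V/def2-TZVP//B3LYP-D3(BJ)/def2-SVP in the gas phase was 9.9 kcal/mol too low.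

Next, the kinds of energy. Zero-point energy gives a barrier of 37.3 kcal/mol in electronic energy with zero-point energy above the reactant at its lowest located minimum at ωB97M-V/def2-TZVP//B3LYP-D3(BJ)/def2-SVP in the gas phase. Enthalpy gives a barrier of 37.6 kcal/mol in enthalpy above the reactant at its lowest located minimum at ωB97M-V/def2-TZVP//B3LYP-D3(BJ)/def2-SVP in the gas phase. Free energy gives a barrier of 36.9 kcal/mol in free energy (harmonic, 1 atm) above the reactant at its lowest located minimum at ωB97M-V/def2-TZVP//B3LYP-D3(BJ)/def2-SVP in the gas phase.

The treatment of low modes after Grimme gives each vibration an entropy between that of a harmonic oscillator and that of a free rotor, closer to the rotor the softer the vibration, while zero-point energy and enthalpy stay harmonic.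

That treatment gives a barrier of 36.9 kcal/mol in free energy (low modes after Grimme, 1 atm) above the reactant at its lowest located minimum at ωB97M-V/def2-TZVP//B3LYP-D3(BJ)/def2-SVP in the gas phase. The other standard state comes with a barrier of 36.9 kcal/mol in free energy (harmonic, 1 M) above the reactant at its lowest located minimum at ωB97M-V/def2-TZVP//B3LYP-D3(BJ)/def2-SVP in the gas phase, and with a barrier of 36.9 kcal/mol in free energy (low modes after Grimme, 1 M) above the reactant at its lowest located minimum at ωB97M-V/def2-TZVP//B3LYP-D3(BJ)/def2-SVP in the gas phase.

The count can start elsewhere too, and that second zero gives a barrier of 39.1 kcal/mol in electronic energy above the minimum at the reactant end of the path at ωB97M-V/def2-TZVP//B3LYP-D3(BJ)/def2-SVP in the gas phase.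

Now where the step leads. The path ends with a -4.6 kcal/mol reaction energy in electronic energy between the minima at the two ends of the path at ωB97M-V/def2-TZVP//B3LYP-D3(BJ)/def2-SVP in the gas phase. It also carries a -7.0 kcal/mol reaction energy in electronic energy between the minima at the two ends of the path at B3LYP-D3(BJ)/def2-SVP in the gas phase. The calculation finds a -0.4 kcal/mol reaction energy in electronic energy between the separate, relaxed molecules of the two sides at ωB97M-V/def2-TZVP//B3LYP-D3(BJ)/def2-SVP in the gas phase. The blind forecast of -15.0 kcal/mol for the reaction energy in electronic energy between the separate, relaxed molecules of the two sides at ωB97M-V/def2-TZVP//B3LYP-D3(BJ)/def2-SVP in the gas phase was 14.6 kcal/mol too low.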